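`[H]/N=[C:9](\[CH:7]=[O:8])[C:5](C)(C)[CH3:2]`

Take the three bonds that have to be made or broken, O8-H2, C2-H2 and C5-C9, and read them in this reaction: `[H]/N=[C:9](\[CH:7]=[O:8])[C:5](C)(C)[CH3:2]>>C[C:5](C)=[CH2:2].N=[C:9]=[CH:7][OH:8]`. The steps of one class all share one pattern of changing bonds between the same elements; in this step a hydrogen-oxygen bond forms, a carbon-carbon bond breaks, a carbon-hydrogen bond breaks, two carbon-carbon single bonds become double bonds and a carbon-oxygen double bond becomes a single bond; the members are steps that start from one molecule, taken from two public data sets and computed anew. The class takes in which changing bonds share an atom and leaves out all else in a structure; in size the members go up to 10 non-hydrogen atoms.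

What are you looking at? The reactant is an aldehyde, with C7 double-bonded to O8, and C7 is attached to C9, the carbon of an imine whose nitrogen bears one hydrogen. C9 also carries a tert-butyl group through C5, a quaternary carbon that holds two methyl groups and a third methyl carbon, C2. Where does H2 start? On C2, as one of its three hydrogens. Where does it end up? On O8, the aldehyde oxygen: O8-H2 forms and C2-H2 breaks. C5-C9 breaks as well, and that parts the molecule into two fragments. C5-C2 rises to a double bond, C9-C7 rises to a double bond, and C7-O8 drops to a single bond. What comes out? You get two molecules: isobutene, with a methylene end at C2, and a ketenimine, in which C9 bears double bonds to nitrogen and to C7, and C7 bears a hydroxyl group and one hydrogen. And the saddle point? There the reacting atoms H2, C2, C5, C9, C7 and O8 form a ring of six atoms.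

Gas phase, electronic energies, barriers from the minimum at the reactant end of the path; the geometries come from B3LYP-D3(BJ)/def2-SVP. The barrier of this step: 65.0 kcal/mol at B3LYP-D3(BJ)/def2-SVP; 72.8 kcal/mol at ωB97M-V/def2-TZVP; the move, +7.8 kcal/mol. The class's own record, 32 steps computed alike: a median move of +6.4 kcal/mol, eight of ten from +4.3 kcal/mol to +8.1 kcal/mol: this step lies inside that span. For a next step of this class computed alike, add the class's median to its barrier at B3LYP-D3(BJ)/def2-SVP and allow 2.1 kcal/mol either way for the barrier at ωB97M-V/def2-TZVP: it held in eight of ten or more of these steps. Taken as it is, this step's barrier at B3LYP-D3(BJ)/def2-SVP misses the one at ωB97M-V/def2-TZVP by 7.8 kcal/mol; with the median added the sum reads 71.4 kcal/mol and misses by 1.4 kcal/mol: within the allowance. This step belongs to the 32 steps counted.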